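Let us read off what sits on the reacting atoms of `CO[C:4](=[CH2:3])[O:8][CH2:5][C:9]#[C:6]c1cccc(Cl)c1>>CO[C:4]([CH2:3][C:6](c1cccc(Cl)c1)=[C:9]=[CH2:5])=[O:8]`. C4 carries a methoxy group and O8, and it is double-bonded to the methylene end C3. O8 links C4 to the methylene C5, and C5 is attached to C9 of the alkyne. C9 is triple-bonded to C6, and C6 bears a chlorophenyl ring.

Across the arrow, C3-C6 forms and O8-C5 breaks. C4-O8 rises to a double bond and C3-C4 drops to a single bond. C5-C9 gains double-bond character and C9-C6 drops to a double bond. The six atoms C3, C4, O8, C5, C9 and C6 make up the ring of the transition state.

The step drawn here, read from left to right, is a propargyl Claisen-type [3,3]-sigmatropic rearrangement to an allene.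

From the structures alone, what would one expect for the climb? The forecaster reasoned that the alkyne end should be stiff and should pay for bending toward the allene. It reasoned that the methoxy group on C4 should push electron density into C3 and ease the breaking of the carbon-oxygen bond. The forecaster expected the aryl ring on C6 to stabilise the character developing at that carbon. The forecaster weighed these effects against each other, and it reasoned from that balance to a figure for the barrier.

For the overall energy, the forecaster expected the driving force to come from turning a carbon-carbon double bond and an acetal-type oxygen into an ester carbonyl. It reasoned that the change from alkyne to allene should return little or cost slightly. The forecaster expected conjugation of the allene with the chlorinated ring to add some stabilisation, and it expected the step to run downhill.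

Time for energies on the board: the level is ωB97M-V/def2-TZVP//B3LYP-D3(BJ)/def2-SVP in the gas phase, the energies are given in electronic energy and a barrier is counted from the reactant at its lowest located minimum, unless something else is named. The calculation finds a barrier of 25.4 kcal/mol above the reactant at its lowest located minimum, in electronic energy at ωB97M-V/def2-TZVP//B3LYP-D3(BJ)/def2-SVP in the gas phase. On the height of the climb: the blind forecast of 27.0 kcal/mol for the barrier in electronic energy above the reactant at its lowest located minimum at ωB97M-V/def2-TZVP//B3LYP-D3(BJ)/def2-SVP in the gas phase came out 1.6 kcal/mol too high, which counts as a hit.

Now we keep the geometries and change the method. On the geometries optimised at B3LYP-D3(BJ)/def2-SVP, the saddle point's and those of the minima on both sides, the barrier in electronic energy above the reactant at its lowest located minimum in the gas phase comes to 20.6 kcal/mol at B3LYP-D3(BJ)/def2-SVP, 22.2 kcal/mol at B3LYP/6-31G(d), 27.4 kcal/mol at M06-2X/def2-TZVP, 21.9 kcal/mol at PBE0-D3(BJ)/def2-TZVP and 25.4 kcal/mol at ωB97M-V/def2-TZVP. We take these one at a time against the method of the geometries. Starting at the top of our list, set against B3LYP-D3(BJ)/def2-SVP, B3LYP/6-31G(d)//B3LYP-D3(BJ)/def2-SVP raises the barrier, counted from the reactant at its lowest located minimum, by 1.6 kcal/mol; both barriers are in electronic energy in the gas phase. One line down, set against B3LYP-D3(BJ)/def2-SVP, M06-2X/def2-TZVP//B3LYP-D3(BJ)/def2-SVP raises the barrier, counted from the reactant at its lowest located minimum, by 6.8 kcal/mol; both barriers are in electronic energy in the gas phase. Next on the board, set against B3LYP-D3(BJ)/def2-SVP, PBE0-D3(BJ)/def2-TZVP//B3LYP-D3(BJ)/def2-SVP raises the barrier, counted from the reactant at its lowest located minimum, by 1.3 kcal/mol; both barriers are in electronic energy in the gas phase.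

Last, we put a continuum around the molecule. To begin, the barrier, counted from the reactant at its lowest located minimum, moves by 0.3 kcal/mol on the way from the gas phase into a conductor-like polarizable continuum model of acetonitrile, at B3LYP-D3(BJ)/def2-SVP, in electronic energy: the two values count as about the same. With the second model, the barrier, counted from the reactant at its lowest located minimum, moves by 0.6 kcal/mol on the way from the gas phase into the SMD (solvation model based on density) continuum model of acetonitrile, at B3LYP-D3(BJ)/def2-SVP, in electronic energy: the two values count as about the same. Turning to the other medium, the barrier, counted from the reactant at its lowest located minimum, moves by 0.2 kcal/mol on the way from the gas phase into a conductor-like polarizable continuum model of toluene, at B3LYP-D3(BJ)/def2-SVP, in electronic energy: the two values count as about the same. And once more, the barrier, counted from the reactant at its lowest located minimum, moves by 0.4 kcal/mol on the way from the gas phase into the SMD (solvation model based on density) continuum model of toluene, at B3LYP-D3(BJ)/def2-SVP, in electronic energy: the two values count as about the same.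

Where does the step lead? The path ends with a -40.7 kcal/mol reaction energy between the minima at the two ends of the path, in electronic energy at ωB97M-V/def2-TZVP//B3LYP-D3(BJ)/def2-SVP in the gas phase. We also write down a -39.9 kcal/mol reaction energy between the reactant and the product, each at its lowest located minimum, in electronic energy at ωB97M-V/def2-TZVP//B3LYP-D3(BJ)/def2-SVP in the gas phase. Beside it stands a -42.0 kcal/mol reaction energy between the minima at the two ends of the path, in electronic energy at B3LYP-D3(BJ)/def2-SVP in the gas phase. The blind forecast of -19.0 kcal/mol for the reaction energy in electronic energy between the reactant and the product, each at its lowest located minimum at ωB97M-V/def2-TZVP//B3LYP-D3(BJ)/def2-SVP in the gas phase came out 20.9 kcal/mol too high.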